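At the reactant end of the path, before any bond has started to change, nothing joins the two molecules on the left of this equation: `C[C:9](C)=[S+:2][O-:7].c1cncc([C:3]#[CH:6])c1>>C[C:9]1(C)[S:2][O:7][C:3](c2cccnc2)=[CH:6]1`. The step drawn here, read from left to right, is a 1,3-dipolar cycloaddition of a sulfine (a thiocarbonyl oxide) to an alkyne.

The sulfine is built around S2, which carries a formal positive charge and has two neighbours: C9, joined to it by a double bond, and O7, joined to it by a single bond and carrying the formal negative charge. The chain C9, S2, O7 is the dipole, and its two ends are C9 and O7. C9 bears two methyl groups beside its bond to S2, so it carries no hydrogen. S2 and O7 bear no other group.

The alkyne is terminal. C3 and C6 are joined by a triple bond; C6 carries one hydrogen, and C3 carries a pyridine ring. That ring is attached through one of its carbons, and one ring carbon lies between this attachment carbon and the ring nitrogen on the short way round. The ring nitrogen is no reacting atom.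

Reading across the equation, the ends of the dipole pair with the ends of the alkyne in one way. C9, with its two methyl groups, meets C6, the carbon with the hydrogen. O7 meets C3, the carbon with the pyridine ring. Two bonds form, C9-C6 and O7-C3, both in the same step.

The bonds already present are rewritten as well. C9-S2 drops to a single bond, and the triple bond C6-C3 is drawn as a double bond in the product. S2-O7 is drawn as a single bond on both sides, while the formal charges on S2 and O7 are absent from the product.

The product holds C9, S2, O7, C3 and C6 in one ring, linked in that order and closed by the bond from C6 back to C9. The ring's double bond lies between C3 and C6, with the pyridine ring on C3 and the hydrogen on C6, and C9 still carries both methyl groups. At the saddle point the reacting atoms form a ring of five atoms.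

Energies are electronic, at B3LYP-D3(BJ)/def2-SVP in the gas phase, counted from the complex of the two partners; how far a bond has come means the share made of its change in Wiberg bond order between the path's two ends. 21.3 kcal/mol is the barrier, -51.0 kcal/mol the reaction energy. The saddle point in numbers: C9-C6 2.08 Å (bond order 0.41) and O7-C3 2.39 Å (bond order 0.22). 31%: so far, on the mean, the two forming bonds have come at the saddle point; over 405 steps of the class, computed alike, the median is 30%, and the middle eight tenths run from 28% to 31%: this step lies at the upper edge of that span, within a point of its end. These steps split at their median reaction energy, -57.5 kcal/mol: the more downhill half has its saddle points at a median of 29%, the other half at 30%: within a point of each other: in this class the two halves do not part; this step is of the less downhill half. Its class beside two others computed alike, in the order of their median reaction energies; each gives that median and the median of how far the bonds have come at the saddle points: this step's own class, 405 steps: -57.5 kcal/mol, 30%; 90 steps of the kind a [3,3]-sigmatropic rearrangement of an allylic imidate to an amide (the Overman type): -19.1 kcal/mol, 45%; 71 steps of the kind a 1,3-dipolar cycloaddition of nitrous oxide to an alkene: +0.9 kcal/mol, 42%. On a next step of this step's class allow for 2 points to either side of the class's median: eight of ten or more of its steps lie within that. The def2-SVP basis is too small for the bonds of oxidised sulfur. On the same geometries the more reliable ωB97M-V/def2-TZVP gives this step a barrier of 28.7 kcal/mol and a reaction energy of -42.9 kcal/mol. At ωB97M-V/def2-TZVP the median reaction energy for this step's class would be about -50 kcal/mol in place of -57.5 kcal/mol. At ωB97M-V/def2-TZVP the median reaction energy for the 1,3-dipolar cycloaddition of nitrous oxide to an alkene would be about -5 kcal/mol in place of +0.9 kcal/mol, so over half of the steps counted for it are downhill, not uphill.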